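The forecaster thought at once of a double bond polarised by its nitro group when it saw this reaction, and you should try to see it the same way: `CC(=O)[C:9]#[N+:6][N-:4]C.C[C:3]([N+](=O)[O-])=[CH2:1]>>CC(=O)[C:9]1=[N:6][N:4](C)[C@:3](C)([N+](=O)[O-])[CH2:1]1`.

As drawn, from left to right, this step is a 1,3-dipolar cycloaddition of a nitrile imine to an alkene. Partner A is `C[N-:4][N+:6]#[C:9]C(C)=O`, which bears N4, N6 and C9, and partner B is `[CH2:1]=[C:3](C)[N+](=O)[O-]`, which bears C1 and C3.

Read the drawing with me. C9 carries the acetyl group, N4 carries a methyl group, and N6 stands between them. On the other side, C1 is the methylene end, while C3 carries a methyl group and the nitro group. What must happen? Two bonds form, C9-C1 and N4-C3, while C1-C3 drops to a single bond and C9-N6 drops to a double bond, so a ring of five atoms closes.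

Now follow the forecaster, with only that drawing to go on. The forecaster reasoned that electrons would flow mainly from partner A into partner B. It thought that this flow would draw C9 and C1 close at the saddle point. The forecaster argued that the methyl and nitro groups on C3 should hold N4 further out. What about the height of the climb? The forecaster judged that partner B should be a very good acceptor and partner A only moderately electron-poor, and it expected that pairing to keep the barrier down. The forecaster assumed that electronic energies counted from separated molecules would also tend to the low side. And the look of the saddle point? Both forming bonds should still be long there, and the ring should be far from closed, so the forecaster concluded that the transition state would be early.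

Now open the calculation. What kind of point are you looking at? The optimised structure has a single imaginary frequency of 272i cm-1, and the path has a single stage.

How close are the two carbons there? The structure shows C9-C1 measuring 2.25 Å at the transition state. The forecast of 2.15 Å for C9-C1 was 0.10 Å too short, which counts as a hit. Now the nitrogen end: the saddle point has N4-C3 measuring 2.60 Å. The forecast of 2.70 Å for N4-C3 was 0.10 Å too long, which counts as a hit. For scale, place beside them C9-C1 measuring 1.51 Å at the product end of the path and N4-C3 measuring 1.46 Å.

What does it cost to reach that geometry? You need the convention before any energy. Unless something else is named, barriers are counted from the separated molecules and given in electronic energy, in the gas phase, at ωB97M-V/def2-TZVP//B3LYP-D3(BJ)/def2-SVP. One partner's bill comes to 9.7 kcal/mol of electronic energy to distort partner A into its transition-state shape at B3LYP-D3(BJ)/def2-SVP in the gas phase. The other's comes to 2.6 kcal/mol of electronic energy to distort partner B into its transition-state shape at B3LYP-D3(BJ)/def2-SVP in the gas phase. On the credit side stands an electronic interaction energy of -17.5 kcal/mol between the two distorted partners at the transition state at B3LYP-D3(BJ)/def2-SVP in the gas phase.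

How high is the barrier, then? Start from the complex, and you have a 7.0 kcal/mol barrier in electronic energy above the complex of the two partners at ωB97M-V/def2-TZVP//B3LYP-D3(BJ)/def2-SVP in the gas phase. Now start from the separated molecules, and you have a -0.2 kcal/mol barrier in electronic energy above the separated molecules at ωB97M-V/def2-TZVP//B3LYP-D3(BJ)/def2-SVP in the gas phase. The blind forecast of 8.0 kcal/mol for the barrier in electronic energy above the separated molecules at ωB97M-V/def2-TZVP//B3LYP-D3(BJ)/def2-SVP in the gas phase was 8.2 kcal/mol too high. Counted from the separated molecules this barrier is negative: the two first bind to a complex 7.2 kcal/mol below them, and the saddle point still lies below where they started.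

Where does the whole step end? The calculation arrives at a reaction energy of -75.2 kcal/mol in electronic energy between the separate, relaxed molecules of the two sides at ωB97M-V/def2-TZVP//B3LYP-D3(BJ)/def2-SVP in the gas phase.

One question remains: how far have the bonds come at the saddle point? The bond orders are of Wiberg's kind, in the IAO basis and the charges are IAO charges, at B3LYP-D3(BJ)/def2-SVP. The two new bonds carry a C9-C1 bond order of 0.26 at the transition state and an N4-C3 bond order of 0.12. Inside the old framework you read a C9-N6 bond order of 2.00, a C1-C3 bond order of 1.63 and an N4-N6 bond order of 1.55. What of the charges on C9 and N4? Take C9 with a charge of -0.08 e at the reactant end of the path, beside C9 with a charge of -0.01 e at the transition state. Take also N4 with a charge of -0.23 e at the reactant end of the path, beside N4 with a charge of -0.18 e at the transition state. Back to the bonds: C9-C1 stands at 24% of its change in bond order, and N4-C3 stands at 11% of its change in bond order. On average the two forming bonds stand at 18% of their change in bond order. The blind forecast that the transition state would be early holds: the transition state is early.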